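Three groups sit on the reacting atoms in `C[Si](C)(C)[N:7]=[N+:8]=[N-:5].C/[CH:1]=[CH:2]/C#N>>C[Si](C)(C)[N:7]1[N:8]=[N:5][C@H:2](C#N)[C@H:1]1C`: a trimethylsilyl group on N7 of the azide, a methyl group on C1 of the alkene and a cyano group on C2. The step drawn here, read from left to right, is a 1,3-dipolar cycloaddition of an azide to an alkene. The azide is a chain of three nitrogen atoms, N7, N8 and N5, attached to silicon through N7, and the silicon atom also bears three methyl groups. As drawn, N7-N8 and N8-N5 are double bonds, N8 carries a formal positive charge, N5 carries a formal negative charge, and N5 has no substituent. The alkene is an unsaturated nitrile. Its carbon atoms C1 and C2 are joined by a double bond drawn trans, and each of them bears one hydrogen. The methyl group stands on C1, and the carbon of the cyano group is bonded directly to C2. Two bonds form between the molecules, one at each end of the azide chain. N7-C1 forms and joins the silylated nitrogen to the carbon that bears the methyl group. N5-C2 forms and joins the unsubstituted end nitrogen to the carbon that bears the cyano group. N7-N8 drops to a single bond, and C1-C2 drops to a single bond. The silicon-nitrogen bond and the bonds of the cyano group are absent from the list of changes, and no atom is lost. New in the product is a ring through N7, N8, N5, C2 and C1, drawn with no formal charges; N7 now bears silicon, N8 and C1, while C1 and C2 are drawn as stereocentres. Counted from the separated molecules; in this class two molecules meet at the saddle point; all at B3LYP-D3(BJ)/def2-SVP, geometries and harmonic frequencies too, as ideal gases at 298.15 K and 1 atm each. Added here are the changes in zero-point energy and thermal enthalpy and the entropy term, which is minus the temperature times the change in entropy. 16.2 kcal/mol in electronic energy, 30.2 kcal/mol in free energy: a correction of +14.0 kcal/mol. By itself the entropy term is +13.6 kcal/mol: two molecules that moved freely are one unit at the saddle point, and that motion is now vibration. In the 470 reactions counted for this class the median correction is +13.9 kcal/mol, four in five from +12.9 kcal/mol to +15.1 kcal/mol; here it lies inside that range. A margin of 1.2 kcal/mol around the electronic barrier plus 13.9 kcal/mol took in at least four in five of these reactions: keep it for a further reaction. For this reaction the sum is 30.1 kcal/mol, the computed barrier 30.2 kcal/mol: a gap of 0.1 kcal/mol, inside the margin.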